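The bonds to make and break in `[H]/N=[CH:3]\[CH2:7]C1(C)CO1.C[OH:4]>>[H]/N=[CH:3]\[O:4]C.CC1([CH3:7])CO1` are these: C7-H4 and C3-O4 form, H4-O4 and C7-C3 break. The steps classed with this one are steps that start from two molecules, taken from a public data set and computed anew; they share one pattern of bonds with it: a carbon-hydrogen bond forms, a carbon-oxygen bond forms, a carbon-carbon bond breaks and a hydrogen-oxygen bond breaks. The sorting looks at the changing bonds and at which of them share an atom, at nothing beyond in the molecules; the members hold up to 10 non-hydrogen atoms.

What are the two molecules? One is an imine with a hydrogen on its nitrogen. Its carbon C3 carries one hydrogen, has a double bond to that nitrogen, and is joined by a single bond to the methylene carbon C7. C7 is bonded to a carbon of an epoxide, a three-membered ring of two carbons and one oxygen. That ring carbon also bears a methyl group, and the other ring carbon is a methylene. The second molecule is methanol, in which O4 bears a methyl group and H4.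

Which atoms exchange partners? H4 leaves O4 for C7, and O4 takes the place of C7 on C3. At the saddle point the reacting atoms C3, C7, H4 and O4 stand in a ring of four atoms.

What comes out? Two molecules again. C3 now bears O4 with its methyl group, which makes this product an imidate. The epoxide carbon now bears two methyl groups, one of them C7 with the former H4 as its third hydrogen.

Barriers from the separated molecules, in electronic energy, in the gas phase, on geometries optimised at B3LYP-D3(BJ)/def2-SVP. At B3LYP-D3(BJ)/def2-SVP this step's barrier is 69.8 kcal/mol, at ωB97M-V/def2-TZVP 79.4 kcal/mol: a move by +9.6 kcal/mol. Its class, 69 steps computed alike, has a median of +8.8 kcal/mol for that change, with eight of ten from +6.8 kcal/mol to +10.3 kcal/mol: this step lies inside that span. With the median of the class added, the barrier at B3LYP-D3(BJ)/def2-SVP met the one at ωB97M-V/def2-TZVP within 2.0 kcal/mol in eight of ten or more of the counted steps; the same sum and allowance serve for a next step computed alike. Left as it stands, this step's 69.8 kcal/mol at B3LYP-D3(BJ)/def2-SVP lies 9.6 kcal/mol from its barrier at ωB97M-V/def2-TZVP; with the median added the sum reads 78.6 kcal/mol and misses by 0.8 kcal/mol: within the allowance. This step belongs to the 69 steps counted.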